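Which bonds have to be made, which have to change, and what barrier belongs to the step `CC[C:6](C)=[N+:2]=[N-:8].CO[C:1]#[CH:5]>>CC[C@:6]1(C)[N:2]=[N:8][CH:5]=[C:1]1OC`?

The step drawn here, read from left to right, is a 1,3-dipolar cycloaddition of a diazo compound to an alkyne.

Two bonds have to be made: C6-C1 and N8-C5. Neither reactant loses a bond outright. C6-N2 drops to a single bond. C1-C5, a triple bond in the alkyne, is drawn as a double bond in the product. N2-N8 is drawn as a double bond on both sides of the arrow, so the drawing shows no change there.

In the diazo compound, C6 carries a methyl group and an ethyl group and bears no hydrogen. Its double bond leads to N2, which holds a formal positive charge, and N2 leads on to the terminal atom N8, which holds a formal negative charge. The alkyne is a terminal one: C1 carries a methoxy group through its oxygen, and C5 carries one hydrogen. As drawn, the diazo carbon C6 pairs with the methoxy-bearing carbon C1, and the terminal nitrogen N8 pairs with the hydrogen-bearing carbon C5.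

New in the product is a five-membered ring of C6, N2, N8, C5 and C1, which carries no formal charges. C6 is now a ring carbon with four single bonds, and it is drawn as a stereocentre of one configuration, bearing the methyl and ethyl groups.

Gas phase, electronic energies, barriers from the separated molecules; the geometries come from B3LYP-D3(BJ)/def2-SVP. 6.9 kcal/mol at B3LYP-D3(BJ)/def2-SVP, 9.9 kcal/mol at ωB97M-V/def2-TZVP: this step's barrier moves by +3.0 kcal/mol between the two. In its class, 226 steps computed alike, the same change comes to +3.7 kcal/mol in the median and to between +2.8 kcal/mol and +6.4 kcal/mol in eight of ten: this step lies inside that span. The barrier at B3LYP-D3(BJ)/def2-SVP with the class's median added came within 2.7 kcal/mol of the barrier at ωB97M-V/def2-TZVP in eight of ten or more of these steps: allow for as much on a next step of the class. For this step too the sum came within the allowance: 10.6 kcal/mol, 0.7 kcal/mol from its barrier at ωB97M-V/def2-TZVP.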